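At what point between reactant and product does the saddle point stand when a sulfine joins an alkyne? The step as drawn is `C/[C:6](C1OCCO1)=[S+:1]\[O-:4].N#CC[C:9]#[CH:2]>>C[C@:6]1(C2OCCO2)[S:1][O:4][CH:2]=[C:9]1CC#N`. As drawn, from left to right, this step is a 1,3-dipolar cycloaddition of a sulfine (a thiocarbonyl oxide) to an alkyne. This sulfine has two forms, and this step starts from the one with the larger group on carbon across from the oxygen; its barrier and reaction energy count from that form alone. Here partner A is `C/[C:6](=[S+:1]\[O-:4])C1OCCO1`, which bears S1, O4 and C6, and partner B is `[CH:2]#[C:9]CC#N`, which bears C2 and C9.

In partner A, C6 carries a methyl group and a dioxolane ring, attached through the ring carbon between its two oxygens. C6 is double-bonded to S1, which bears O4; S1 has a formal positive charge and O4 a formal negative charge. In partner B, C2 is the terminal carbon of the triple bond, and its inner neighbour C9 carries a methylene group with a cyano group on it. Two bonds form, C6-C9 and O4-C2, and they close a ring of five atoms: C6, S1, O4, C2 and C9. C6-S1 drops to a single bond. In the product, C2 and C9 are joined by a double bond, and the methyl group and the dioxolane ring both remain on C6. How long are the two new bonds at the saddle point?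

The optimised structure has C6-C9 at 2.25 Å and O4-C2 at 2.11 Å at the transition state, with the reacting atoms in a ring of five atoms, and a single imaginary frequency of 462i cm-1. The same two bonds appear in the product as C6-C9 measuring 1.52 Å at the product end of the path and O4-C2 measuring 1.35 Å. How far has each one come? Here the bond orders are of Wiberg's kind, in the IAO basis and the charges are IAO charges, at B3LYP-D3(BJ)/def2-SVP. C6-C9 stands at 34% of its change in bond order at the transition state, and O4-C2 stands at 30% of its change in bond order. The bond order of C6-C9 at the transition state, 0.33, and that of O4-C2, 0.33, are about the same. The bonds of the two starting molecules appear as C6-S1 with a bond order of 1.30 at the transition state, C9-C2 with a bond order of 2.47 and S1-O4 with a bond order of 1.14. The two forming bonds have made 32% of their change in bond order on average, with a synchronicity of 0.94 at the transition state. The saddle point is early, and along the path the bonds change in one stage.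

Which partner gives electrons? For the frontier orbitals, the gap from the HOMO of partner A to the LUMO of partner B at B3LYP-D3(BJ)/def2-SVP, 6.7 eV, is larger than the gap from the HOMO of partner B to the LUMO of partner A at B3LYP-D3(BJ)/def2-SVP, 6.1 eV. The transition state carries a net charge of 0.00 e on partner A at the transition state and a net charge of 0.00 e on partner B at the transition state.

How high is the climb? Energies are given in electronic energy with zero-point energy at ωB97M-V/def2-TZVP//B3LYP-D3(BJ)/def2-SVP in the gas phase and a barrier is counted from the separated molecules, unless something else is named. The calculation gives a barrier that comes to 25.7 kcal/mol above the separated molecules, in electronic energy with zero-point energy at ωB97M-V/def2-TZVP//B3LYP-D3(BJ)/def2-SVP in the gas phase. What does it cost to bend each partner into shape? The electronic distortion energy of partner A at B3LYP-D3(BJ)/def2-SVP in the gas phase, 17.3 kcal/mol, is larger than that of partner B, 11.8 kcal/mol. In the balance of the step, the 17.3 kcal/mol of electronic energy to distort partner A, the 11.8 kcal/mol of electronic energy to distort partner B and the electronic interaction energy of -16.0 kcal/mol between them add up to the barrier of 13.1 kcal/mol in electronic energy above the separated molecules at B3LYP-D3(BJ)/def2-SVP in the gas phase. Where does the step end? The product side closes it with a reaction energy that comes to -49.8 kcal/mol between the separate, relaxed molecules of the two sides, in electronic energy with zero-point energy at ωB97M-V/def2-TZVP//B3LYP-D3(BJ)/def2-SVP in the gas phase.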